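`[CH:1]#[N+:2][NH-:8].CC(C)(C)O[C:9](C)=[CH2:3]`

Take the ring of five atoms in which the bonds change, C1, N2, N8, C9 and C3, and read it off the reaction as drawn: `[CH:1]#[N+:2][NH-:8].CC(C)(C)O[C:9](C)=[CH2:3]>>CC(C)(C)O[C@@:9]1(C)[NH:8][N:2]=[CH:1][CH2:3]1`. What do you see on the left? In `[CH:1]#[N+:2][NH-:8]` the chain runs from C1 through N2 to N8, with a formal positive charge on N2 and a formal negative charge on N8. In `[CH2:3]=[C:9](C)OC(C)(C)C` the double bond joins the terminal carbon C3 to C9, and C9 also carries a methyl group and the tert-butoxy oxygen. What must happen to reach the right-hand side? Two bonds form, C1-C3 and N8-C9, and C3-C9 drops to a single bond. On the right, C1 and N2 share a double bond and N8 bears a hydrogen. As drawn, from left to right, this step is a 1,3-dipolar cycloaddition of a nitrile imine to an alkene.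

Now to the height of the climb. When you say "the barrier" of this saddle point, which number do you mean? Which kind of energy stands behind it, and how far apart do the kinds lie? Let us start from one convention: unless something else is named, an energy here is an electronic energy at ωB97M-V/def2-TZVP on geometries from B3LYP-D3(BJ)/def2-SVP in the gas phase and a barrier is counted from the separated molecules. Bare electronic energy comes first, and for this step the calculation places it at a barrier of 9.1 kcal/mol above the separated molecules, in electronic energy at ωB97M-V/def2-TZVP//B3LYP-D3(BJ)/def2-SVP in the gas phase.

What happens when zero-point energy enters? The step then has a barrier of 10.5 kcal/mol above the separated molecules, in electronic energy with zero-point energy at ωB97M-V/def2-TZVP//B3LYP-D3(BJ)/def2-SVP in the gas phase. With enthalpy, you read a barrier of 9.9 kcal/mol above the separated molecules, in enthalpy at ωB97M-V/def2-TZVP//B3LYP-D3(BJ)/def2-SVP in the gas phase. Ask the same at the level of the geometries. At B3LYP-D3(BJ)/def2-SVP in the gas phase, enthalpy in place of electronic energy moves the barrier, counted from the separated molecules, by 0.8 kcal/mol: the two values count as about the same.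

And free energy, what does it do to the number? Here the step has a barrier of 22.2 kcal/mol above the separated molecules, in free energy (harmonic, 1 atm) at ωB97M-V/def2-TZVP//B3LYP-D3(BJ)/def2-SVP in the gas phase. At B3LYP-D3(BJ)/def2-SVP in the gas phase, free energy (harmonic, 1 atm) in place of electronic energy raises the barrier, counted from the separated molecules, by 13.1 kcal/mol. What about the low modes, treated after Grimme? That treatment yields a barrier of 22.5 kcal/mol above the separated molecules, in free energy (low modes after Grimme, 1 atm) at ωB97M-V/def2-TZVP//B3LYP-D3(BJ)/def2-SVP in the gas phase.

One choice remains. The standard state of a dissolved species is the reference concentration at which its free energy is counted. With the molar reference, the harmonic treatment gives a barrier of 20.3 kcal/mol above the separated molecules, in free energy (harmonic, 1 M) at ωB97M-V/def2-TZVP//B3LYP-D3(BJ)/def2-SVP in the gas phase. The Grimme treatment on that reference gives a barrier of 20.6 kcal/mol above the separated molecules, in free energy (low modes after Grimme, 1 M) at ωB97M-V/def2-TZVP//B3LYP-D3(BJ)/def2-SVP in the gas phase.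

Finally, where does the step lead? The path shows a -61.4 kcal/mol reaction energy between the minima at the two ends of the path, in electronic energy at ωB97M-V/def2-TZVP//B3LYP-D3(BJ)/def2-SVP in the gas phase. The same path shows a -54.4 kcal/mol reaction energy between the minima at the two ends of the path, in electronic energy at B3LYP-D3(BJ)/def2-SVP in the gas phase.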